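The bonds to make and the bonds to break come straight off the drawing: `N/[CH:5]=[CH:4]\C[C:6](=O)[OH:2]>>N[CH:5]([OH:2])[CH:4]1C[C:6]1=O`. The class of this step gathers steps that start from one molecule, drawn from a public data set and recomputed alike, in each of which, as here, a carbon-carbon bond forms, a carbon-oxygen bond forms, a carbon-oxygen bond breaks and a carbon-carbon double bond becomes a single bond. For the class it counts which bonds change and which of them share an atom, nothing else in the molecule; no member has more than 10 non-hydrogen atoms. C6-C4 and C5-O2 are the two bonds that form, C6-O2 is the one that breaks, and C5-C4 drops to a single bond. The reactant is a neutral aminobutenoic acid, an open chain of four carbons. C6 is the carboxylic acid carbon, carrying its carbonyl oxygen and the hydroxyl oxygen O2, and a methylene group links it to C4. C4 and C5 are the two alkene carbons, each with one hydrogen, and C5 carries the amino group. As drawn, the amino group and the methylene group stand cis across the double bond. O2 is the hydroxyl oxygen that passes from C6 to C5. C6, C4, C5 and O2 are the reacting atoms, and at the saddle point they form a ring of four atoms. The product is a cyclopropanone: its new three-membered ring holds C4, the methylene carbon and C6, with C6 now a ketone carbon. Outside the ring, C5 now bears the amino group, the hydroxyl group and one hydrogen. Barriers from the minimum at the reactant end of the path, in electronic energy, in the gas phase, on geometries optimised at B3LYP-D3(BJ)/def2-SVP. Between B3LYP-D3(BJ)/def2-SVP and ωB97M-V/def2-TZVP this step's barrier moves by +0.1 kcal/mol: from 81.9 kcal/mol to 82.0 kcal/mol. Its class, 125 steps computed alike, has a median of +0.1 kcal/mol for that change, with eight of ten from -1.9 kcal/mol to +3.1 kcal/mol: this step lies inside that span. The class's median move is small, +0.1 kcal/mol, so it is the allowance that counts; for a next step of this class computed alike, add the class's median to its barrier at B3LYP-D3(BJ)/def2-SVP and allow 3.0 kcal/mol either way for the barrier at ωB97M-V/def2-TZVP: eight of ten or more of the counted steps lay inside. Left as it stands, this step's 81.9 kcal/mol at B3LYP-D3(BJ)/def2-SVP lies 0.1 kcal/mol from its barrier at ωB97M-V/def2-TZVP; adding the median gives 82.0 kcal/mol and leaves 0.0 kcal/mol: within the allowance. This step is one of the 125 steps counted.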